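`C[C:8]1(O)[O:3][CH:2]2N[C:6]21C`

Let us take this case one bond at a time, and you keep the drawing in front of you. In step 1 C6-C2 and C8-O3 break. What does that leave behind? To answer, look at the reactant, `CC1(O)OC2NC21C`, written with labels as `C[C:8]1(O)[O:3][CH:2]2[C:6]1(C)[NH:9]2`. You see two small rings fused along one shared bond: a four-membered ring that holds one oxygen, and a three-membered ring that holds one nitrogen. The oxygen ring is made of C8, O3, C2 and C6. The nitrogen ring is made of C2, C6 and N9. Which bond do the two rings share? It is C6-C2, one of the two that break. Now the groups. C8 carries a methyl group and a hydroxyl group, C6 carries a methyl group, and C2 and N9 carry one hydrogen each.

Now strike the two bonds out of the drawing. With C6-C2 lost, the nitrogen ring is open and the oxygen ring is open as well. With C8-O3 lost, the oxygen ring is cut at a second place. What holds the atoms in one molecule? N9 does: it is bonded to C6 on one side and to C2 on the other. The product of this step is `C/C(O)=C(/C)NC=O`, with labels `C/[C:8](O)=[C:6](/C)[NH:9][CH:2]=[O:3]`. It has no ring at all. C8-C6 rises to a double bond, and C2-O3 rises to a double bond. Read the groups off the drawing. C2, with its hydrogen and O3, is a formyl group standing on N9. C8 has its methyl and hydroxyl groups and is one end of the carbon-carbon double bond. C6, the other end of that double bond, has its methyl group and N9.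

What does the saddle point between these two drawings look like? The reacting atoms form a ring of four atoms. The optimised geometry has C6-C2 at 1.57 Å and C8-O3 at 2.27 Å at the saddle point of step 1. A word on terms before you go on: by bond order is meant the Wiberg bond order in the IAO basis, by charge the IAO charge, at B3LYP-D3(BJ)/def2-SVP on the data set's geometries. For the two breaking bonds the calculation finds a C6-C2 bond order of 0.74 at the saddle point of step 1 and a C8-O3 bond order of 0.25. And the other two sides of that ring? There the computed picture has a C8-C6 bond order of 1.04 and a C2-O3 bond order of 1.27.

The labels are carried from one step into the next, so that an atom has one label throughout. Where a molecule has several like atoms, which of them gets the label is our convention, no finding.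

Now the second step. In step 2 C8-C2 forms and N9-C2 breaks. In its reactant the formyl carbon C2 is bonded to N9, and C8 is one end of the carbon-carbon double bond. In its product, `[H]/N=C(\C)C(C)(O)C=O`, with labels `[H]/[N:9]=[C:6](\C)[C:8](C)(O)[CH:2]=[O:3]`, C2 is bonded to C8. What has become of the formyl group? It stands on carbon, as an aldehyde group. C8 is bonded to its methyl group, to its hydroxyl oxygen, to C6 and to C2. N9-C6 rises to a double bond, and C8-C6 drops to a single bond. N9 carries one hydrogen in both drawings of this step, and C6 carries its methyl group in both. Is there a ring on either side? No, you have an open chain of atoms in both drawings.

At the saddle point of this step the reacting atoms C8, C6, N9 and C2 form a ring of four atoms. Where does C2 stand between its two partners there? The geometry shows C8-C2 at 2.02 Å and N9-C2 at 1.54 Å at the saddle point of step 2. In bond orders you get a C8-C2 bond order of 0.41 and an N9-C2 bond order of 0.83. The two remaining sides of the ring come with an N9-C6 bond order of 1.42 and a C8-C6 bond order of 1.21.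

From the first structure to the last, by the labels: C8-C2 is there at the end and was not at the start; C6-C2, C8-O3 and N9-C2 were there at the start and are not at the end.

Two things are open for you at this point. How high does each saddle point stand? And what do two computed steps, laid end to end, tell you about a real molecule?

All energies here are electronic energies, without zero-point or thermal corrections, at B3LYP-D3/TZVP in the gas phase; a barrier counts from the molecule before its step, optimised on its own. From the RGD1 data set come the energies, at B3LYP-D3/TZVP; from us the bond orders and charges, at B3LYP-D3(BJ)/def2-SVP on its geometries; the set tied each saddle point to its reaction by a trained classifier and reports no path followed from any of them at a DFT level. The data set lists step 1 in the opposite direction: there the side told here as the reactant is listed as the product, and the barrier told here is counted from the data set's own energies of the saddle point and of that side. The data set computed each step by itself, as a separate entry. Laying them end to end is our doing: one entry's product is the next entry's reactant, and its energies in the two entries agree within 0.05 kcal/mol. Nothing in the numbers says that a molecule would take this road. Step by step, in kcal/mol from the starting molecule, a minus sign for below: barrier 29.7, saddle point 29.7, product -45.9; barrier 59.4, saddle point 13.5, product -36.8.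

Compare the two steps: step 2 has the largest barrier, 59.4 kcal/mol, which is also the largest rise to any later saddle point: judged by electronic energy, it is the slowest step of this chain. Note one thing here: the slowest step of this chain is not its highest point: step 2 has the largest barrier, and the highest point is the saddle point of step 1. For the last structure, the end of this chain lies 36.8 kcal/mol below the starting molecule. As for the top, the highest point of this chain is the saddle point of step 1, 29.7 kcal/mol above the starting molecule. For the second step, the product of step 1 lies 45.9 kcal/mol below the starting molecule; step 2's barrier is 59.4 kcal/mol; so its saddle point lies 13.5 kcal/mol above the starting molecule.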